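Bonds to make and break in `C[B:9](C)[C@@H:1]1[CH:8]=[CH:5][CH:4]=[C:2]1c1ccccc1>>C[B:9](C)[C@H:8]1[CH:1]=[C:2](c2ccccc2)[CH:4]=[CH:5]1`: B9-C8 forms, B9-C1 breaks. The step drawn here, read from left to right, is a [1,5]-sigmatropic shift of a boryl group around a cyclopentadiene ring.

Notes for later me, starting with the reactant. It is a cyclopentadiene: a five-membered all-carbon ring with two ring double bonds and one saturated ring carbon. That saturated carbon is C1. It bears one hydrogen and the boron atom B9. B9 bears two methyl groups besides C1, so boron is three-coordinate as drawn. C1 has two ring neighbours, C2 and C8. C2 bears a phenyl group and no hydrogen, while C8, C5 and C4 bear one hydrogen each. The ring double bonds as drawn lie between C8 and C5 and between C4 and C2; C5 and C4 are joined by a single bond, and so are C2 and C1.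

The boron goes to C8, the neighbour with a hydrogen, and the ring bonds have to reorganise around that. C8-C5 drops to a single bond. C5-C4 rises to a double bond. C4-C2 drops to a single bond, and C1-C2 rises to a double bond. That makes four ring bonds changing order, on top of the two boron bonds. The fifth ring link, between C1 and C8, is single on both sides, and the methyl groups and the phenyl group stay where they are.

In the product, C8 is the saturated ring carbon and bears B9 and its own hydrogen. C1 is now a double-bond carbon with one hydrogen, and it stands in the ring between C8 and the phenyl-bearing C2.

On geometries from B3LYP-D3(BJ)/def2-SVP throughout: electronic energies in the gas phase, with barriers from the reactant at its lowest located minimum. 4.6 kcal/mol at B3LYP-D3(BJ)/def2-SVP, 3.6 kcal/mol at ωB97M-V/def2-TZVP: this step's barrier moves by -1.0 kcal/mol between the two. Among the 44 steps of its class computed alike the median move is -1.2 kcal/mol; between -2.3 kcal/mol and -0.5 kcal/mol lie eight of ten: this step lies inside that span. A next step of this class computed alike: its barrier at B3LYP-D3(BJ)/def2-SVP plus the class's median, give or take 1.1 kcal/mol, is what to expect at ωB97M-V/def2-TZVP: it held in eight of ten or more of these steps. This step's own sum, 3.4 kcal/mol, misses its barrier at ωB97M-V/def2-TZVP by 0.2 kcal/mol: within the allowance; without the median added the miss is 1.0 kcal/mol; this step is one of the 44 steps counted.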